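`C1CCC([S@:5]([S:1][CH3:7])=[O:9])C1`

Need the bonds made and broken at H7, O9, C7, S1 and S5 in `C1CCC([S@:5]([S:1][CH3:7])=[O:9])C1>>[CH2:7]=[S:1].C1CCC([S:5][OH:9])C1`. The step drawn here, read from left to right, is a syn elimination of a thiosulfinate over five centres, giving a thiocarbonyl compound and a sulfenic acid. The left side is one molecule, `[CH3:7][S:1][S@:5](=[O:9])C1CCCC1`. Its two sulfur atoms are joined by S1-S5; S1 holds the methyl carbon C7, and S5 holds O9 through a double bond. S5 also bears a cyclopentyl ring and is drawn as a stereocentre. The right side is two molecules: `[CH2:7]=[S:1]`, thioformaldehyde, built from C7 and S1, and `[OH:9][S:5]C1CCCC1`, the sulfenic acid, with the cyclopentyl ring on S5. H7-O9 is new, and it turns O9 into a hydroxyl oxygen. H7-C7 breaks, and H7 is one of the three methyl hydrogens. S1-S5 breaks as well, and that bond is the link between the two product molecules. C7-S1 rises to a double bond, and S5-O9 drops to a single bond. C7 and O9 are the two ends of the chain C7, S1, S5, O9, and H7 is the atom they exchange. On the right, S5 carries no stereo mark. A reaction energy here is the product side's energy less the reactant side's, taken between the separate, relaxed molecules of the two sides; throughout this class one molecule becomes two; the level is B3LYP-D3(BJ)/def2-SVP in the gas phase, for geometries and harmonic frequencies too; 298.15 K, every species an ideal gas at 1 atm. The correction of this step is -13.5 kcal/mol: its reaction energy is 22.8 kcal/mol in electronic energy and 9.3 kcal/mol in free energy. One molecule ends as two, so vibration has turned into free motion: the entropy term alone comes to -11.5 kcal/mol; beside the entropy term stands -2.0 kcal/mol of zero-point energy and thermal enthalpy. Over 8,144 computed steps of every class in which one molecule becomes two (up to 24 non-hydrogen atoms), the correction has a median of -15.1 kcal/mol, and four in five lie between -17.1 kcal/mol and -13.3 kcal/mol; where no class is known, take 15.1 kcal/mol off the electronic reaction energy and keep a margin of 2.0 kcal/mol. The margin is too narrow for some kinds of splitting, though, which take off about 18 kcal/mol. The 83 steps counted for this class have their median correction at -14.2 kcal/mol, and four in five of the corrections lie between -15.4 kcal/mol and -13.5 kcal/mol; this step lies at the upper end of that range. The class's rule gives a further step's reaction energy in free energy as its electronic reaction energy less 14.2 kcal/mol, give or take 1.2 kcal/mol, as far as that range reaches from the median; it is the correction's spread that the margin measures: how accurate the reaction energy is at this level is another matter. For this step the coarser estimate is 7.7 kcal/mol, the computed value 9.3 kcal/mol: 1.6 kcal/mol away, inside the coarser rule's margin of 2.0 kcal/mol. By the class's rule the estimate is 22.8 kcal/mol less 14.2 kcal/mol, or 8.6 kcal/mol: a gap of 0.7 kcal/mol to the computed 9.3 kcal/mol, inside that rule's margin of 1.2 kcal/mol; the nearer estimate is the class's.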